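`CC(C)(C)[C:1](=O)[O:7]/[C:9](C)=[N:8]/C`

Groups first, straight off the drawing: a tert-butyl group sits on the carbonyl carbon C1, a methyl group sits on C9, and another methyl group sits on N8, in the step `CC(C)(C)[C:1](=O)[O:7]/[C:9](C)=[N:8]/C>>CC(C)(C)[C:1](=O)[N:8](C)[C:9](C)=[O:7]`. As drawn, from left to right, this step is a Mumm rearrangement. The reactant is a single open-chain molecule. C1 carries its carbonyl oxygen and is joined by a single bond to O7, O7 is joined by a single bond to C9, and C9 is double-bonded to N8. The nitrogen N8 has two neighbours in this drawing, C9 and its methyl group. N8 and C1 share no bond in the reactant; the path between them runs through C9 and O7, three bonds long. Across the step, N8-C1 forms and O7-C1 breaks. C9-O7 rises to a double bond, and C9-N8 drops to a single bond. What is new in the product is a nitrogen with three carbon neighbours: N8 bears C1, C9 and its methyl group, and O7 is now the carbonyl oxygen of C9.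

In the steps of this class one molecule passes through the saddle point; either barrier is a height above the reactant at its lowest located minimum; energies, harmonic frequencies and geometries are from B3LYP-D3(BJ)/def2-SVP, gas phase. Vibrations keep half a quantum each even at absolute zero: the zero-point energy; its change on the way to the saddle point goes into the barrier. On this step a correction of -1.1 kcal/mol links the electronic barrier, 18.0 kcal/mol, to the barrier with zero-point energy, 16.9 kcal/mol. The median of the corrections over 155 counted steps of this class is -0.8 kcal/mol; between -1.1 kcal/mol and -0.6 kcal/mol lie four of five; the step told here lies at the lower end of that range. On a further step of the class take 0.8 kcal/mol off the electronic barrier and keep a margin of 0.3 kcal/mol: that held in at least four of five counted steps. Applied here the rule yields 17.2 kcal/mol, the calculation 16.9 kcal/mol; that leaves 0.3 kcal/mol, which is inside the margin.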